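`[H]/N=[CH:3]\[CH2:7][C:8](C)(N)[NH2:4]`

Four atoms make up the ring in which the bonds change at the saddle point: C3, C7, C8 and N4. What has to be known about them? The reactant `[H]/N=[CH:3]\[CH2:7][C:8](C)(N)[NH2:4]` carries an imine carbon, C3, joined through the methylene C7 to C8, and C8 bears a methyl group and two amino groups, one of them N4. The products are `C[C:8](N)=[CH2:7]` and `[H]/N=[CH:3]\[NH2:4]`. Reading one side against the other, N4-C3 forms, C7-C3 breaks and C8-N4 breaks, while C8-C7 rises to a double bond. The amino group thus passes from C8 to C3, and the chain parts into an enamine and an amidine.

How high is the barrier of such an exchange, and how does the number depend on the level at which it is evaluated? A convention has to stand before any energy: what follows is electronic energy at B3LYP-D3(BJ)/def2-SVP in the gas phase wherever nothing else is named, with each barrier counted from the minimum at the reactant end of the path. The saddle point and the minima on both sides were optimised at B3LYP-D3(BJ)/def2-SVP; the other levels are single points on those structures.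

What does the geometry's own level give? The climb comes out as a barrier of 60.6 kcal/mol in electronic energy above the minimum at the reactant end of the path at B3LYP-D3(BJ)/def2-SVP in the gas phase. What remains when the dispersion term is left away? The single points yield a barrier of 60.7 kcal/mol in electronic energy above the minimum at the reactant end of the path at B3LYP/def2-SVP//B3LYP-D3(BJ)/def2-SVP in the gas phase. And with the other method and basis set? There the calculation finds a barrier of 65.0 kcal/mol in electronic energy above the minimum at the reactant end of the path at ωB97M-V/def2-TZVP//B3LYP-D3(BJ)/def2-SVP in the gas phase.

Where do the products lie? At the geometry's own level the step has a -0.6 kcal/mol reaction energy in electronic energy between the minima at the two ends of the path at B3LYP-D3(BJ)/def2-SVP in the gas phase. Next comes a -3.3 kcal/mol reaction energy in electronic energy between the minima at the two ends of the path at B3LYP/def2-SVP//B3LYP-D3(BJ)/def2-SVP in the gas phase. The third level has a 4.1 kcal/mol reaction energy in electronic energy between the minima at the two ends of the path at ωB97M-V/def2-TZVP//B3LYP-D3(BJ)/def2-SVP in the gas phase.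

Now the shifts, in the same order. As for dispersion, at B3LYP-D3(BJ)/def2-SVP, in electronic energy, the D3(BJ) dispersion term moves the barrier, counted from the minimum at the reactant end of the path, by 0.1 kcal/mol, which counts as about the same. As for the last level, in electronic energy in the gas phase, the change from B3LYP-D3(BJ)/def2-SVP to ωB97M-V/def2-TZVP//B3LYP-D3(BJ)/def2-SVP raises the barrier, counted from the minimum at the reactant end of the path, by 4.4 kcal/mol.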